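What is on the page before a single energy is known? One partner is `[H]/[N:9]=[CH:6]/C`, an imine with a double bond between C6 and N9, a hydrogen on N9 and a methyl group on C6. The other is `N[CH:8]=[O:4]`, in which C8 carries an amino group and is doubly bonded to O4. The product is `C[C@@H:6]1[O:4][C@H:8](N)[NH:9]1`, a ring of four atoms as drawn, running C6, O4, C8, N9.

Which bonds must change to get there? N9-C8 forms and C6-O4 forms. C8-O4 drops to a single bond, and C6-N9 drops to a single bond. At the saddle point the reacting atoms form a ring of four atoms. Nothing leaves and nothing migrates; the two partners simply join across their double bonds.

How high is the climb, and from which zero is it counted? The convention has to be fixed beforehand: unless something else is named, an energy here is an electronic energy at ωB97M-V/def2-TZVP on geometries from B3LYP-D3(BJ)/def2-SVP in the gas phase, and a barrier is counted from the complex of the two partners. For this pair of partners the calculation finds a 55.1 kcal/mol barrier in electronic energy above the complex of the two partners at ωB97M-V/def2-TZVP//B3LYP-D3(BJ)/def2-SVP in the gas phase. What does the ring cost once it has closed? The path ends with a reaction energy of 16.4 kcal/mol in electronic energy between the minima at the two ends of the path at ωB97M-V/def2-TZVP//B3LYP-D3(BJ)/def2-SVP in the gas phase. Where along the path does the top lie? By the computed path, the saddle point is central.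

How much of this was within reach with only related reactions in hand? That depends on what counts as related, and on how many relatives there are.

The class is defined by the bonds that form and change their bond order (N9-C8 and C6-O4 form, and C8-O4 and C6-N9 change their bond order), by two reactant molecules and by the RGD1 data set, computed anew at B3LYP-D3(BJ)/def2-SVP; nothing else is shared by rule. The numbers of the class are counted over the 34 reactions of this class from the RGD1 data set that we have computed anew, each with a path of our own that joins its two ends.

What is the anchor? It is a median barrier of the class of 41.6 kcal/mol in electronic energy above the complex of the two partners. The companion number for the two ends of the path is a median reaction energy of the class of 15.1 kcal/mol in electronic energy. What does the card say for the present pair when that pair is kept out of the count? Here the class card's estimate of 41.2 kcal/mol for the barrier in electronic energy above the complex of the two partners at ωB97M-V/def2-TZVP//B3LYP-D3(BJ)/def2-SVP in the gas phase, made without this reaction, came out 13.9 kcal/mol too low. How reliable is such a card over its own set? The test of the card yields a mean absolute error of 10.0 kcal/mol for the card's own estimate of the barrier in electronic energy (the median of the other members), each member left out in turn. How often does it land close? In that same test, for 18% of the members the left-out estimate lies within two kcal/mol of the calculated barrier.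

Do the distances of the two forming bonds transfer? The class has a median N9-C8 length of 1.96 Å at the transition states of the class and a 90th-percentile N9-C8 length of 2.22 Å. For the other forming bond it has a median C6-O4 length of 1.83 Å. Turned on this reaction, the class card's estimate of 1.94 Å for N9-C8 at the transition state, made without this reaction, came out 0.09 Å too short. Likewise, the class card's estimate of 1.84 Å for C6-O4 at the transition state, made without this reaction, came out 0.07 Å too long. The optimised saddle point itself has N9-C8 at 2.03 Å and C6-O4 at 1.77 Å at the transition state.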